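Start with what is drawn. The same chloro ketene `Cl[C:4]([CH:5]=[C:1]=[O:10])=[O:2]` goes into both reactions, and its partner is either the alkyne `Fc1ccc([C:7]#[CH:6])cc1` or the alkyne `C[Si](C)(C)[C:7]#[CH:6]`. For the aryl partner the reaction reads `Cl[C:4]([CH:5]=[C:1]=[O:10])=[O:2].Fc1ccc([C:7]#[CH:6])cc1>>Fc1ccc(-[c:7]2[c:1](=[O:10])[cH:5][c:4](Cl)[o:2][cH:6]2)cc1`. Both products contain a six-membered ring with one oxygen in it. Two bonds form, C1-C7 and O2-C6. The one change is the group on C7: 4-fluorophenyl in one member, trimethylsilyl in the other. That group therefore sits directly on an atom that gains a bond, and next to C6, the other alkyne carbon that gains one.

The forecaster reasoned that the ketene would be the electron-poor partner and the alkyne the electron-rich one. The forecaster expected C7 to attack C1 with O2-C6 trailing, and that would leave positive charge on C6. A 4-fluorophenyl ring on C7 would favour positive charge on C7 and not on C6, so it should fight that polarization. A trimethylsilyl group on C7 should make that carbon the more nucleophilic end of the alkyne, and it should help carry the positive charge on C6. The forecaster judged that any penalty from the three methyl groups would be the smaller term. The forecaster expected the trimethylsilyl member to have the lower barrier and guessed a size for the gap.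

Energies are given in electronic energy at ωB97M-V/def2-TZVP//B3LYP-D3(BJ)/def2-SVP in the gas phase, unless something else is named, and a barrier is counted from the separated molecules. For this pair, the barrier in electronic energy above the separated molecules at ωB97M-V/def2-TZVP//B3LYP-D3(BJ)/def2-SVP in the gas phase of the 4-fluorophenyl member lies 7.4 kcal/mol above that of the trimethylsilyl member. The blind forecast that the trimethylsilyl member would have the lower barrier holds: the barrier in electronic energy above the separated molecules at ωB97M-V/def2-TZVP//B3LYP-D3(BJ)/def2-SVP in the gas phase for the trimethylsilyl member, 20.0 kcal/mol, is lower than that for the 4-fluorophenyl member, 27.4 kcal/mol. The blind forecast of 3.0 kcal/mol for the gap by which the trimethylsilyl member would lie below the other, both barriers taken in electronic energy above the separated molecules at ωB97M-V/def2-TZVP//B3LYP-D3(BJ)/def2-SVP in the gas phase, came out 4.4 kcal/mol too small.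

Now to each transition state. Charges are IAO charges and bond orders are Wiberg bond orders in the IAO basis, at B3LYP-D3(BJ)/def2-SVP. The bond at the changed atom is C1-C7: the share of its change in bond order that C1-C7 has made at the transition state of the 4-fluorophenyl member, 32%, is smaller than that at the transition state of the trimethylsilyl member, 39%. Then comes O2-C6, at the neighbouring atom: the share of its change in bond order that O2-C6 has made at the transition state of the trimethylsilyl member, 11%, is smaller than that at the transition state of the 4-fluorophenyl member, 20%. Within the silyl member, at the transition state of the trimethylsilyl member, O2-C6 is less advanced than C1-C7. The transition state is early in both members.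

On C7 itself, the atom carrying the group, the charge on C7 at the transition state of the trimethylsilyl member, -0.34 e, is more negative than that at the transition state of the 4-fluorophenyl member, -0.09 e. The two members are about the same in the charge on O2, the charge on C1 and the charge on C6, all at the transition state.

At the far end of the step, the reaction energy in electronic energy between the separate, relaxed molecules of the two sides at ωB97M-V/def2-TZVP//B3LYP-D3(BJ)/def2-SVP in the gas phase for the 4-fluorophenyl member, -44.6 kcal/mol, is lower than that for the trimethylsilyl member, -42.2 kcal/mol.

One comparison remains, from the method used for the geometries: the barrier in electronic energy above the separated molecules at B3LYP-D3(BJ)/def2-SVP in the gas phase for the 4-fluorophenyl member, 20.3 kcal/mol, is higher than that for the trimethylsilyl member, 12.5 kcal/mol.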